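I read this the way I read any route on a page: starting materials, then what has to join to what. At the reactant end of the path stand two separate molecules, and the whole step as drawn is `c1ccc([C:2]#[N+:1][S-:9])cc1.C[C:3]#[C:6]c1ccco1>>C[c:3]1[c:2](-c2ccccc2)[n:1][s:9][c:6]1-c1ccco1`. The molecule with sulfur has a phenyl group attached to C2; C2 is triple-bonded to N1, and N1 is bonded to S9, with a formal plus charge on N1 and a formal minus charge on S9. The other molecule is an alkyne: C3 carries a methyl group, C6 carries a furan ring, and a triple bond joins C3 and C6. The step drawn here, read from left to right, is a 1,3-dipolar cycloaddition of a nitrile sulfide to an alkyne.

Two bonds form, C2-C3 and S9-C6. C2 is the carbon with the phenyl group and C3 the alkyne carbon with the methyl group; S9 is the other end of the three-atom chain C2, N1, S9, and C6 is the alkyne carbon with the furan ring. N1 stays bonded to C2 and S9, and C3 stays bonded to C6, so the new ring runs C2, N1, S9, C6, C3. The product is a five-membered ring with no formal charges drawn on it. Every atom on the left comes back on the right. The phenyl group stays on C2, the furan ring on C6 and the methyl group on C3.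

A drawing gives me the atoms and none of the energy. What I want from the calculation is how much this join costs and where on the way the top of the climb lies. Energies are given in electronic energy at B3LYP-D3(BJ)/def2-SVP in the gas phase and a barrier is counted from the complex of the two partners, unless something else is named. The bond orders are of Wiberg's kind, in the IAO basis and the charges are IAO charges. The path runs in one stage.

How high is the climb? In the calculation the climb comes out as a barrier of 19.1 kcal/mol at B3LYP-D3(BJ)/def2-SVP in the gas phase, in electronic energy, above the complex of the two partners, and beside it stands a barrier of 20.6 kcal/mol at ωB97M-V/def2-TZVP//B3LYP-D3(BJ)/def2-SVP in the gas phase, in electronic energy, above the complex of the two partners.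

Where does the transition state lie? 25% of the stretch of the path in which the bonds change lies before the transition state. The two forming bonds have made 18% of their change in bond order at the transition state, on average: by that measure (under 40% early, over 60% late) it is early; where it lies on the way, in per cent of the stretch, is another measure.

Next, keep an eye on C2-C3 and S9-C6, the two new bonds. 51% of the way along the stretch of the path in which the bonds change, the electronic energy at B3LYP-D3(BJ)/def2-SVP in the gas phase lies 6.5 kcal/mol above the complex of the two partners; C2-C3 measures 1.96 Å (bond order 0.65), S9-C6 measures 2.43 Å (0.58).

Now stay with the same pair, C2-C3 and S9-C6, and with the ring they close. 98% of the way along that stretch, the energy lies at -49.3 kcal/mol; C2-C3 measures 1.48 Å (bond order 1.17), S9-C6 measures 1.89 Å (1.06).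

The point at 98% of that stretch is not the path's end: its energy stands 17.7 kcal/mol above the minimum at the product end of the path. The calculation gives a reaction energy of -67.0 kcal/mol at B3LYP-D3(BJ)/def2-SVP in the gas phase, in electronic energy, between the minima at the two ends of the path. This step's reaction energy is better taken from ωB97M-V/def2-TZVP, which on the same geometries gives -76.7 kcal/mol.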